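Which bonds change in the step `O=C(C(F)(F)F)[C:5]#[N+:2][S-:4].C1C[C:1](=[O:3])CCO1>>O=C(C(F)(F)F)[C:5]1=[N:2][S:4][O:3][C:1]12CCOCC2`, how far have they come at the transition state, and how high is the barrier?

C5-C1 and S4-O3 have to form. C5-N2 drops from a triple to a double bond as drawn, and C1-O3 drops to a single bond. Partner A is `O=C([C:5]#[N+:2][S-:4])C(F)(F)F`, which bears N2, S4 and C5, and partner B is `[O:3]=[C:1]1CCOCC1`, which bears C1 and O3. The step drawn here, read from left to right, is a 1,3-dipolar cycloaddition of a nitrile sulfide to a carbonyl group. This way round is computed here as a rival to the other one; whether partners of these two kinds take it in an experiment is not said here.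

What sits on the reacting atoms? In partner A, C5 carries a carbonyl group, which in turn bears a trifluoromethyl group. N2 links C5 to S4, with the formal positive charge on N2 and the formal negative charge on S4. Partner B is a six-membered ring with one ether oxygen. C1 is its carbonyl carbon, bonded to O3 and flanked by two methylene groups. The new ring of the product has five members, and C1 ends as the carbon common to both rings.

That leaves four questions. Which of C5-C1 and S4-O3 has come further at the transition state? Where does that point lie between reactant and product? What does it cost to bend each partner into shape? How high is the barrier?

The path runs in one stage. The saddle point shows C5-C1 at 1.99 Å and S4-O3 at 2.46 Å at the transition state. For comparison, the path ends with a C5-C1 distance of 1.54 Å at the product end of the path and an S4-O3 distance of 1.69 Å. To measure progress, note that by bond order is meant the Wiberg bond order in the IAO basis, by charge the IAO charge, at B3LYP-D3(BJ)/def2-SVP. The bond order of C5-C1 at the transition state, 0.42, is larger than that of S4-O3, 0.25. C5-C1 has made 44% of its change in bond order at the transition state, and S4-O3 has made 29% of its change in bond order. At the transition state, C5-C1 is further along than S4-O3. The two drawn multiple bonds show a bond order of 1.92 for C5-N2 at the transition state and a bond order of 1.49 for C1-O3. On average the two forming bonds stand at 36% of their change in bond order, and this is an early transition state.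

What of the charges at the two ends of the S4-O3 contact? The sulfur end has S4 with a charge of 0.02 e at the reactant end of the path and S4 with a charge of 0.35 e at the transition state. The oxygen end has O3 with a charge of -0.42 e at the reactant end of the path and O3 with a charge of -0.47 e at the transition state.

Now the energies: energies are given in electronic energy at ωB97M-V/def2-TZVP//B3LYP-D3(BJ)/def2-SVP in the gas phase, unless something else is named, and a barrier is counted from the separated molecules. Which partner pays more for its bending? The electronic distortion energy of partner B at B3LYP-D3(BJ)/def2-SVP in the gas phase, 13.6 kcal/mol, is smaller than that of partner A, 20.7 kcal/mol. Next comes an electronic interaction energy of -20.7 kcal/mol between the two distorted partners at the transition state at B3LYP-D3(BJ)/def2-SVP in the gas phase. The barrier comes out as a 17.0 kcal/mol barrier in electronic energy above the separated molecules at ωB97M-V/def2-TZVP//B3LYP-D3(BJ)/def2-SVP in the gas phase. The step ends with a -33.8 kcal/mol reaction energy in electronic energy between the separate, relaxed molecules of the two sides at ωB97M-V/def2-TZVP//B3LYP-D3(BJ)/def2-SVP in the gas phase.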